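Exam question: follow the step drawn below from its reactant end to its product end and locate its transition state.

On the left stands `CO[C:6](=[O:9])[N-:2][N+:8]#[C:7]c1cccc(C(F)(F)F)c1`. C7 carries a phenyl ring with a trifluoromethyl group in the meta position, and a triple bond joins C7 to N8. N8 bears the formal positive charge and is bonded to N2, which bears the formal negative charge. N2 is bonded to C6, and C6 carries the methoxy group and the doubly bonded O9. On the left, C7 and O9 share no bond. On the right stands `CO[c:6]1[o:9][c:7](-c2cccc(C(F)(F)F)c2)[n:8][n:2]1`, which holds a five-membered ring. There the methoxy group stays on C6 and the aryl ring stays on C7. N2 and N8 stand side by side in the ring, and O9 links C6 to C7. The formal charges of the left side are gone on the right.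

As drawn, from left to right, this step is a ring closure of an N-acyl nitrile imine to a 1,3,4-oxadiazole. The ring closes through the carbonyl oxygen of the alkoxycarbonyl group on nitrogen, not through that group's alkoxy oxygen.

C7 and O9 stand at the two ends of the chain C7, N8, N2, C6, O9, so a ring closes when they join. The new bond is C7-O9. C6-O9, N2-C6 and C7-N8 lie in that ring as well. C6-O9 is drawn double and C7-N8 triple on the left.

Energies are given in electronic energy at B3LYP-D3(BJ)/def2-SVP in the gas phase, unless something else is named, and a barrier is counted from the minimum at the reactant end of the path. The bond orders are of Wiberg's kind, in the IAO basis and the charges are IAO charges. The path runs in one stage.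

The bond to look at along the path is C7-O9. 4% into the stretch of the path in which the bonds change, the electronic energy at B3LYP-D3(BJ)/def2-SVP in the gas phase stands at 7.2 kcal/mol above the minimum at the reactant end of the path; C7-O9 is 2.51 Å long (bond order 0.09).

Where does the transition state lie? The transition state is reached at 34% of the stretch of the path in which the bonds change.

How high is the barrier? The calculation gives a barrier of 8.9 kcal/mol at B3LYP-D3(BJ)/def2-SVP in the gas phase, in electronic energy, above the minimum at the reactant end of the path. Beside it stands a barrier of 7.0 kcal/mol at ωB97M-V/def2-TZVP//B3LYP-D3(BJ)/def2-SVP in the gas phase, in electronic energy, above the minimum at the reactant end of the path.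

How far has the bond change come at the transition state? Judged by how far the bond change has come at the transition state, 19% (under 40% early, over 60% late), the transition state is early; the per cent of the stretch says where it lies on the way, which is another measure.

Where does C7-O9 reach the middle of its change? C7-O9 reaches half of its change at 62% of the stretch of the path in which the bonds change.

On the other side of the transition state, the bond to read is again C7-O9. 98% into the stretch of the path in which the bonds change, the electronic energy at B3LYP-D3(BJ)/def2-SVP in the gas phase stands at 15.5 kcal/mol below the minimum at the reactant end of the path; C7-O9 is 1.46 Å long (bond order 0.97). The point at 98% of that stretch is not the path's end: its energy stands 9.6 kcal/mol above the minimum at the product end of the path. The step has a -25.1 kcal/mol reaction energy at B3LYP-D3(BJ)/def2-SVP in the gas phase, in electronic energy, between the minima at the two ends of the path. B3LYP-D3(BJ)/def2-SVP puts this step's reaction energy too high: on the same geometries ωB97M-V/def2-TZVP gives -34.3 kcal/mol.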